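`N/[CH:8]=[C:4](\O)[N:6]=[C:7]=O`

One bond has to be made here: C8-C7 forms, joining the amino-bearing carbon C8 to the isocyanate carbon C7. Nothing is broken outright. The other changes are shifts of bond order along the chain between these two ends. C4-C8 drops to a single bond, C4-N6 rises to a double bond, and N6-C7 drops to a single bond. The starting material is the open chain `N/[CH:8]=[C:4](\O)[N:6]=[C:7]=O`, with the hydroxyl group on C4 and the carbonyl oxygen on C7. The product `N[CH:8]1[C:7](=O)[N:6]=[C:4]1O` is a four-membered ring that keeps the amino group, the hydroxyl group and the carbonyl group as spectators on the same carbons.

At the saddle point the reacting atoms C8, C4, N6 and C7 form a ring of four atoms. The saddle point and the minima on both sides of it were optimised at B3LYP-D3(BJ)/def2-SVP in the gas phase. The other two levels are single points on those same structures.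

As somebody who makes compounds and reads such numbers from the outside, I have three plain questions. How high is the climb to this ring closure? What does each of the three levels say about it? And what does the ring cost or pay back once it is closed?

A word on bookkeeping comes ahead of any energy: barriers are counted from the minimum at the reactant end of the path; unless something else is named they are given in electronic energy, in the gas phase, at B3LYP-D3(BJ)/def2-SVP.

Now the climb itself: with the saddle point and the minima on both sides kept as optimised at B3LYP-D3(BJ)/def2-SVP, the barrier in electronic energy above the minimum at the reactant end of the path in the gas phase comes to 32.5 kcal/mol at B3LYP-D3(BJ)/def2-SVP, 32.2 kcal/mol at M06-2X/def2-TZVP and 28.9 kcal/mol at ωB97M-V/def2-TZVP.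

Next, the energy of the closed ring against the open chain. At the geometry's own level the calculation finds a 14.0 kcal/mol reaction energy in electronic energy between the minima at the two ends of the path at B3LYP-D3(BJ)/def2-SVP in the gas phase. The second level on the same structures returns a 10.2 kcal/mol reaction energy in electronic energy between the minima at the two ends of the path at M06-2X/def2-TZVP//B3LYP-D3(BJ)/def2-SVP in the gas phase. The third comes out with a 5.8 kcal/mol reaction energy in electronic energy between the minima at the two ends of the path at ωB97M-V/def2-TZVP//B3LYP-D3(BJ)/def2-SVP in the gas phase.

That leaves the shifts in the climb against the geometry's own level, taken in the same order. For the second level, in electronic energy in the gas phase, the change from B3LYP-D3(BJ)/def2-SVP to M06-2X/def2-TZVP//B3LYP-D3(BJ)/def2-SVP moves the barrier, counted from the minimum at the reactant end of the path, by 0.3 kcal/mol, which counts as about the same. For the third level, in electronic energy in the gas phase, the change from B3LYP-D3(BJ)/def2-SVP to ωB97M-V/def2-TZVP//B3LYP-D3(BJ)/def2-SVP lowers the barrier, counted from the minimum at the reactant end of the path, by 3.6 kcal/mol.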